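In `CO[C@H:3]1[C:8](=O)[CH:6]=[C:5]1OC(C)(C)C>>CO/[CH:3]=[C:5](/OC(C)(C)C)[CH:6]=[C:8]=O`, the one bond that has to break is C8-C3, and no new connection between atoms has to be made: C8-C6 and C5-C3 each rise to a double bond, and C6-C5 drops to a single bond. As drawn, from left to right, this step is an electrocyclic ring opening of a cyclobutenone to a vinylketene. The reactant has a ring of four carbon atoms: C3, C8, C6 and C5. C3 is the saturated ring atom; it bears a methoxy group and one hydrogen, is a stereocentre as drawn, and is bonded to C8 and C5. C8 is the carbonyl carbon, with its oxygen outside the ring and its bonds to C3 and C6. C6 bears one hydrogen and is joined to C5 by the ring double bond. C5 bears a tert-butoxy group through oxygen and closes the ring by its bond to C3. The two alkoxy groups therefore stand on neighbouring ring atoms, and the bond that breaks joins the carbonyl carbon to the ring atom with the methoxy group. The oxygen atoms of both alkoxy groups stay on their carbon atoms, and the carbonyl oxygen stays on C8. The product is an open chain that runs from C3 through C5 and C6 to C8 and ends in the carbonyl oxygen. New in it are the C5-C3 double bond, which carries the methoxy group at C3 and the tert-butoxy group at C5, trans to each other as drawn, and the ketene unit, in which C8 is doubly bonded to both C6 and oxygen. The stereocentre at C3 is gone. Counted from the reactant at its lowest located minimum; in this class one molecule passes through the saddle point; all at B3LYP-D3(BJ)/def2-SVP in the gas phase, the geometries and harmonic frequencies too. Zero-point energy is what a molecule's vibrations keep at absolute zero; a barrier takes in its change from starting point to saddle point. This reaction's barrier: 34.5 kcal/mol in electronic energy, 32.1 kcal/mol with zero-point energy; the correction is -2.4 kcal/mol. In the 606 reactions counted for this class the median correction is -1.7 kcal/mol, four in five from -1.9 kcal/mol to -1.5 kcal/mol. What to try on a further reaction of the class: take off 1.7 kcal/mol, allow a margin of 0.2 kcal/mol; at least four cases in five stayed inside that. For this reaction the median correction gives 32.8 kcal/mol, the computed barrier 32.1 kcal/mol: a gap of 0.7 kcal/mol, outside the margin.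

How often such an estimate holds was counted on some computed cases of the class; for further cases it may hold less often.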